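Student: When the azide adds to the enal, what happens between the two separate molecules and the finished ring, and where on that way does the top of the hill stand?

Tutor: Let us start at the reactant end, with both molecules still intact as drawn. One is the azide `N#CC[N:5]=[N+:9]=[N-:4]`. Its three nitrogens stand in a row: N5 carries the cyanomethyl group, N9 is the middle atom with the formal positive charge, and N4 is the terminal atom with the formal negative charge. The other is the enal `C[C:8](C)=[CH:6]C=O`. C8 bears two methyl groups and is doubly bonded to C6, and C6 bears one hydrogen and the aldehyde group.

Now look at the product, `C[C:8]1(C)[N:5](CC#N)[N:9]=[N:4][C@H:6]1C=O`. It holds a ring of five atoms, which you can trace as C8, N5, N9, N4, C6 and back to C8. Two bonds are new: N5-C8 forms, and N4-C6 forms. The substituted nitrogen has gone to the carbon with the two methyl groups, and the terminal nitrogen to the carbon next to the aldehyde. Inside the enal, C8-C6 drops to a single bond. In the azide, N5-N9 drops to a single bond, and the formal charges on N9 and N4 are gone in the drawing. At the saddle point the reacting atoms form a ring of five atoms, and the aldehyde's carbonyl group is s-cis to the reacting C8-C6 double bond.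

That leaves several things open. How many stages does the path have? Where on it does the transition state lie? How far has each of the two new bonds come there? And how high is the barrier?

Two conventions before we walk. For the bonding, bond orders are Wiberg bond orders in the IAO basis and charges are IAO charges. For the energies, unless something else is named, an energy here is an electronic energy at B3LYP-D3(BJ)/def2-SVP in the gas phase, and a barrier is counted from the complex of the two partners.

On the number of stages, the path has a single stage.

Now take up position close to the start of the stretch and look at the two gaps between nitrogen and carbon, since these are what must close. In the computed path, at 2% of the stretch of the path in which the bonds change the electronic energy at B3LYP-D3(BJ)/def2-SVP in the gas phase is 9.7 kcal/mol above the complex of the two partners, with N5-C8 at 2.48 Å (bond order 0.06), N4-C6 at 2.69 Å (0.04).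

Next, ask where the summit stands. According to the calculation, the transition state lies at 43% of the stretch of the path in which the bonds change. As for its character, judged by how far the bond changes have come, the transition state is early. Which of the two new bonds has come further at that point? The bond orders say that at the transition state, N5-C8 and N4-C6 are about equally far along.

You can also ask of each bond separately where its own midpoint lies. For the bond at the dimethyl carbon, N5-C8 reaches half of its change at 53% of the stretch of the path in which the bonds change. For the bond at the carbon beside the aldehyde, N4-C6 reaches half of its change at 56% of that stretch.

Then the height. The optimised saddle point has a barrier in electronic energy above the complex of the two partners at B3LYP-D3(BJ)/def2-SVP in the gas phase that comes to 18.3 kcal/mol. A single-point energy on the same geometries yields a barrier in electronic energy above the complex of the two partners at ωB97M-V/def2-TZVP//B3LYP-D3(BJ)/def2-SVP in the gas phase that comes to 22.6 kcal/mol.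

Finally, cross the summit and look again at the same two contacts on the product side, reading lengths, bond orders and energy against what you saw near the start. There, at 75% of the stretch of the path in which the bonds change the electronic energy at B3LYP-D3(BJ)/def2-SVP in the gas phase is 6.1 kcal/mol above the complex of the two partners, with N5-C8 at 1.74 Å (bond order 0.73), N4-C6 at 1.87 Å (0.71).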